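Bonds first, in `Cl[C:4]1=[C:8](Oc2ccccc2)[C@@H:6]2CC[C@H:2]1[C:3]2=[O:9]>>[O+:9]#[C-:3].Cl[C:4]1=[CH:2]CC[CH:6]=[C:8]1Oc1ccccc1`: C2-C3 and C6-C3 break, and no two atoms that were apart become joined. The reactant is a ketone built on a ring of six carbons, with its carbonyl group linking two members of that ring. Those two members are C2 and C6, and the carbonyl carbon C3 holds O9 by a double bond. Each of C2 and C6 carries one hydrogen and one methylene carbon, and the two methylene carbons are bonded to each other. Round the other way lies the drawn double bond between C4 and C8. C4, next to C2, bears a chlorine; C8, next to C6, bears a phenoxy group. C3 leaves still bonded to O9 as carbon monoxide, and C3-O9 rises to a triple bond, with a formal positive charge on O9 and a formal negative charge on C3. In the ring left behind, C2-C4 rises to a double bond, C8-C6 rises to a double bond, and C4-C8 drops to a single bond. The new diene runs from C2 through C4 and C8 to C6.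

For this reaction's class there is a card (the numbers of one class's reactions, counted together), made from 33 reactions that we computed ourselves; as drawn, each is a cheletropic loss of carbon monoxide from a cyclic ketone to a diene; all of them start from a 7-norbornenone with groups on both carbons of the double bond; they have 15 to 19 non-hydrogen atoms in all. Measured from the minimum at the reactant end of the path, every barrier here is an electronic energy at ωB97M-V/def2-TZVP//B3LYP-D3(BJ)/def2-SVP in the gas phase. With 38.1 kcal/mol as their median, eight of ten of the card's barriers fall between 35.6 kcal/mol and 39.3 kcal/mol. As an estimate for a member left out, the median of the others has a mean absolute error of 1.2 kcal/mol; for 82% of the members it lies within two kcal/mol. The card's estimate for this reaction, made without it, comes to 38.1 kcal/mol. This reaction's calculated barrier is 36.5 kcal/mol. Of the card's barriers eight in ten fill a range, and this one lies inside it. The estimate came out 1.6 kcal/mol too high, a miss larger than the card's mean error of 1.2 kcal/mol. For the two breaking bonds the card keeps two counts: one of the shorter and one of the longer in each reaction; at the saddle point, the shorter breaking bond (C2-C3 here): between 1.96 Å and 2.10 Å in eight of ten of the card's reactions, 2.05 Å by the card's estimate, 2.08 Å in the calculation; the longer breaking bond (C6-C3 here): between 2.11 Å and 2.27 Å in eight of ten of the card's reactions, 2.16 Å by the card's estimate, 2.12 Å in the calculation.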